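`C1COC([C@H:8]2[O:5][O:2][O:6][CH2:3]2)O1`

Look at what sits on C3 and C8 in `C1COC([C@H:8]2[O:5][O:2][O:6][CH2:3]2)O1>>[O+:6]([O-:2])=[CH2:3].C1COC([CH:8]=[O:5])O1`: C3 is a methylene end with two hydrogens, and C8 bears one hydrogen and a dioxolane ring, joined through the carbon that stands between that ring's two oxygens. As drawn, from left to right, this step is a cycloreversion of a primary ozonide to a carbonyl oxide and a carbonyl compound. The ozonide ring of the reactant runs C8, O5, O2, O6, C3 and closes back on C8, with three oxygens in a row between the two carbons. Two bonds break: C3-C8, the one carbon-carbon bond of that ring, and O2-O5, one of its two oxygen-oxygen bonds. The ring comes apart into two molecules. Out of C3, O6 and O2 comes `[O+:6]([O-:2])=[CH2:3]`: C3-O6 rises to a double bond, O6 bears the formal positive charge, and O2, now a terminal oxygen, bears the formal negative charge. Out of C8 and O5 comes `C1COC([CH:8]=[O:5])O1`: O5-C8 rises to a double bond, and C8 is now an aldehyde carbon. On geometries from B3LYP-D3(BJ)/def2-SVP throughout: electronic energies in the gas phase, with barriers from the reactant at its lowest located minimum. This step's barrier reads 28.3 kcal/mol at M06-2X/def2-TZVP and 26.6 kcal/mol at ωB97M-V/def2-TZVP, a move by -1.7 kcal/mol. The class's own record, 31 steps computed alike: a median move of -1.4 kcal/mol, eight of ten from -1.8 kcal/mol to -1.3 kcal/mol: this step lies inside that span. Take the barrier at M06-2X/def2-TZVP of a next step computed alike and add the median of its class; the barrier at ωB97M-V/def2-TZVP should lie within 0.4 kcal/mol of that: in the class itself that held for eight of ten or more of the steps. Left as it stands, this step's 28.3 kcal/mol at M06-2X/def2-TZVP lies 1.7 kcal/mol from its barrier at ωB97M-V/def2-TZVP; once the median is added the distance is 0.3 kcal/mol (the sum: 26.9 kcal/mol): within the allowance. This step is one of the 31 steps counted. ωB97M-V/def2-TZVP puts the barriers of this class too high, and here B3LYP-D3(BJ)/def2-SVP happens to be the better guide: in the gas phase it gives this step an electronic barrier of 17.9 kcal/mol above the reactant at its lowest located minimum.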